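`C[Si](C)(C)[C:1]1=[CH:5][C:7](=[O:3])[C:6](=[O:10])[O:2]1`

Which bonds change in this silicon-bearing ring, and at which atoms?

Begin with what is drawn: a trimethylsilyl group on C1, one hydrogen on C5, and two carbonyl oxygens on neighbouring ring atoms, O3 on C7 and O10 on C6: `C[Si](C)(C)[C:1]1=[CH:5][C:7](=[O:3])[C:6](=[O:10])[O:2]1>>C[Si](C)(C)[C:1]([CH:5]=[C:7]=[O:3])=[O:2].[C-:6]#[O+:10]`. The step drawn here, read from left to right, is a loss of carbon monoxide from a furan-2,3-dione to an alpha-oxoketene.

Take the reactant ring atom by atom. It has five members: C1, C5, C7, C6 and O2. C1 is joined to silicon, to O2 and, by a double bond, to C5. C5 is joined to C1 and C7 and carries the ring's one hydrogen. C7 and C6 are the two adjacent carbonyl carbons. C6 is bonded to the ring oxygen O2, and O2 links it back to C1, so the ring holds one oxygen atom between C6 and the silicon-bearing carbon.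

Two bonds break: O2-C6 and C6-C7. These are the two ring bonds at C6, so C6 departs with O10 as carbon monoxide, and the C6-O10 bond rises to a triple bond. The ring is gone, and an open chain runs from O2 through C1 and C5 to C7 and O3. In that chain O2-C1 rises to a double bond, C5-C1 drops to a single bond, and C7-C5 rises to a double bond. C1 now bears silicon, C5 and a carbonyl oxygen; C5 still carries its hydrogen; C7 is the ketene carbon, double-bonded to both C5 and O3.

Geometries from B3LYP-D3(BJ)/def2-SVP; on them electronic energies in the gas phase, barriers from the reactant at its lowest located minimum. This step's barrier reads 29.7 kcal/mol at B3LYP-D3(BJ)/def2-SVP and 26.8 kcal/mol at B3LYP-D3(BJ)/def2-TZVP, a move by -2.9 kcal/mol. Its class, 219 steps computed alike, has a median of -3.4 kcal/mol for that change, with eight of ten from -4.3 kcal/mol to -2.9 kcal/mol: this step lies at the upper edge of that span. The barrier at B3LYP-D3(BJ)/def2-SVP with the class's median added came within 0.9 kcal/mol of the barrier at B3LYP-D3(BJ)/def2-TZVP in eight of ten or more of these steps: allow for as much on a next step of the class. For this step too the sum came within the allowance: 26.3 kcal/mol, 0.5 kcal/mol from its barrier at B3LYP-D3(BJ)/def2-TZVP.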